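The forecaster's first look would go to the two structures side by side. They are `CCO[C:9]1=[CH:2][C@@:3](C)([C:5](=O)OC)[CH:7]=[CH:4]1>>CCO[C:9]1=[CH:4][CH:7]=[C:3](C)[C@@H:2]1[C:5](=O)OC`.

As drawn, from left to right, this step is a [1,5]-sigmatropic shift of an acyl group around a cyclopentadiene ring.

What can be read off the drawing? The ring in the reactant has five atoms. C3 is a ring carbon with four bonds to carbon, and it carries a methyl group and the ester group, joined through the carbonyl carbon C5. An ethoxy group stands on C9, and the ring double bonds are C9-C2 and C4-C7. In the product C5 is bonded to C2, which also carries a hydrogen, and C3 keeps its methyl group. C5-C2 forms and C5-C3 breaks. In the ring as drawn, C3-C7 and C9-C4 rise to double bonds, while C2-C9 and C4-C7 drop to single bonds.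

What route would the ester group take? The forecaster pictured the carbonyl carbon C5 bridging C2 and C3 in a three-centre arrangement. It reasoned that the carbonyl would accept electron density from the ring. It thought the ethoxy group on C9 would push density toward C2 and make that carbon the natural terminus.

How high should the barrier be? The forecaster reasoned that the shift should stay costly because the old sigma bond would have to be largely broken while the new one was only partly formed. It expected the pairing of the ethoxy donor and the ester acceptor to moderate the barrier somewhat.

What should the transition state look like? The forecaster expected a nearly symmetric structure with C5 roughly equidistant from C2 and C3. It expected C5 to stand slightly closer to C3 than to C2. It judged that this structure should lie centrally between reactant and product.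

Where does C5 stand at the saddle point? On the side of C3, the reactant has C5-C3 at 1.53 Å at the reactant end of the path. The optimised transition state has C5-C3 at 1.81 Å at the transition state. The forecast of 1.98 Å for C5-C3 came out 0.17 Å too long. On the side of C2, the same structure shows C5-C2 at 1.81 Å. The forecast of 2.05 Å for C5-C2 came out 0.24 Å too long. The finished bond in the product has C5-C2 at 1.52 Å at the product end of the path.

How high is the climb to that point? The path has a single stage. Energies are given in electronic energy at ωB97M-V/def2-TZVP//B3LYP-D3(BJ)/def2-SVP in the gas phase, unless something else is named, and a barrier is counted from the minimum at the reactant end of the path. The calculation gives a barrier of 29.9 kcal/mol in electronic energy above the minimum at the reactant end of the path at ωB97M-V/def2-TZVP//B3LYP-D3(BJ)/def2-SVP in the gas phase. The blind forecast of 34.0 kcal/mol for the barrier in electronic energy above the minimum at the reactant end of the path at ωB97M-V/def2-TZVP//B3LYP-D3(BJ)/def2-SVP in the gas phase came out 4.1 kcal/mol too high. For the whole step the computed energies come to a reaction energy in electronic energy between the minima at the two ends of the path at ωB97M-V/def2-TZVP//B3LYP-D3(BJ)/def2-SVP in the gas phase that comes to -4.7 kcal/mol.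

What does the bonding look like at the saddle point? Bond orders are Wiberg bond orders in the IAO basis and charges are IAO charges, at B3LYP-D3(BJ)/def2-SVP. Around the carbonyl carbon the structure has a bond order of 0.48 for C5-C2 at the transition state and a bond order of 0.50 for C5-C3. In the ring it has a bond order of 1.28 for C3-C7 and a bond order of 1.34 for C9-C4. Alongside these stand a bond order of 1.27 for C2-C9 and a bond order of 1.48 for C4-C7.

What do the charges on the central atoms do along the way? The calculation places a charge of 0.52 e on C5 at the reactant end of the path and a charge of 0.51 e on C5 at the transition state. For the atom that C5 leaves, it has a charge of -0.01 e on C3 at the reactant end of the path and a charge of 0.00 e on C3 at the transition state. For the atom that C5 reaches, it has a charge of -0.23 e on C2 at the reactant end of the path and a charge of -0.19 e on C2 at the transition state.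

Where on the path does the transition state lie? C5-C2 has made 51% of its change in bond order, and C5-C3 has made 46% of its change in bond order. On average the two forming and breaking bonds stand at 49% of their change in bond order. The blind forecast that the transition state would be central holds: this is a central transition state.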